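How high is the barrier of the step `C([C@@]([O-:3])([NH+:10]1CCCC1)OC)(N[C@H]1CC[C@H](C(N(C)C)=O)C[C@H]1NC(=O)c1nc2c(CN(CC2)C)s1)=O.c1ccc[nH:1][c:7]1=[O:6]>>[OH:3][C@](OC)(C(=O)N[C@@H]1[C@H](NC(=O)c2sc3c(n2)CCN(C3)C)C[C@H](CC1)C(N(C)C)=O)[N:10]1CCCC1.c1[c:7]([n:1]ccc1)[OH:6]`, and how long are O3-H1 and N10-H10 at its transition state?

On seeing the structures the forecaster pictured the pyridone as a bridge: its ring nitrogen N1 would hand H1 to O3, while its oxygen O6 would take H10 from N10. It reasoned that the adjacent alkoxide and ammonium centres would be poorly stabilised. The forecaster judged that O3 should be a very strong base and N10 a fairly strong acid. It assumed that the attached oxygens and the neighbouring amide carbonyl would make N10 more acidic. The forecaster argued that neutralising the charge pair should release much more energy than the tautomer shift of the pyridone should cost. It expected an early barrier for that reason. It concluded that the main cost should be moving two light atoms and slightly compressing the contacts between the partners.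

For the two lengths, the forecaster reasoned that the alkoxide should be the strongest driving force, so H1 should move first and be roughly shared, slightly nearer O3 than N1. It argued that O6 should become more basic as the pyridone gained anionic character, and that O6 should then pull on H10. It expected N10-H10 to be stretched beyond a normal ammonium bond, with H10 closer to N10 than to O6.

In kind, the step is a proton relay via 2-pyridone which converts a zwitterionic tetrahedral adduct into the neutral form. On the reactant side O3 carries a negative charge and N10 a positive one, N10 bears H10 and N1 bears H1. On the product side O3 bears the former H1 and O6 bears the former H10. O3-H1 forms and H10-O6 forms, while N10-H10 breaks and N1-H1 breaks.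

The source of coordinates and energies is a neural network potential named OrbMol v2. For the energies, the measure is gas-phase electronic energy, from the minimum at the start of the path, if nothing else is said; at the start of the path the molecules lie together as a single complex. The calculation arrives at a 5.9 kcal/mol barrier; the blind guess of 3.5 kcal/mol for the barrier lies 2.4 kcal/mol under the calculated value. The barrier rests on a single initial conformer.

Where does each proton stand at the saddle point? For the bonds, bond orders are of Wiberg's kind, computed with GFN2-xTB. Take H1 on the pyridone side: the transition state shows an N1-H1 distance of 1.40 Å at the saddle, beside N1-H1 at 1.05 Å at the reactant end. The same bond carries a bond order of 0.32 for N1-H1 at the transition state.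

Now the oxygen that receives H1. The product side has O3-H1 of length 0.99 Å at the product end of the path. The saddle point carries a bond order of 0.55 for O3-H1 at the transition state. The optimised structure there has O3-H1 measuring 1.12 Å in the transition state. The forecast of 1.20 Å for O3-H1 is 0.08 Å longer than the calculated value.

Next comes H10 on the pyridone side. The transition state has an H10-O6 distance of 1.45 Å at the saddle point, beside H10-O6 of length 1.00 Å at the path's product end. It carries a bond order of 0.22 for H10-O6 at the saddle. In the pyridone ring the carbon-oxygen bond appears with a bond order of 1.39 for O6-C7.

That leaves the nitrogen that gives up H10. The reactant side has N10-H10 of length 1.04 Å at the reactant end of the path. The saddle point carries a bond order of 0.66 for N10-H10 in the transition structure. Its geometry has N10-H10 at 1.11 Å at the transition state. The forecast of 1.15 Å for N10-H10 is 0.04 Å longer than the calculated value. The potential approximates ωB97M-V with def2-TZVPD. The energy of the saddle point was lowered by three tenths of a kcal/mol, to agree with DFT on steps of this kind.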